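Both reactions move one acyl carbon from the carbon end of a cyano group to its nitrogen end. As drawn, the formyl member is `O=C[C:2](=O)[C:5]#[N:6]>>O=C[C:2](=O)[N+:6]#[C-:5]` and the hydroxymethyl member is `O=[C:2](CO)[C:5]#[N:6]>>O=[C:2](CO)[N+:6]#[C-:5]`. C2 is a ketone carbon that bears the cyano group through C5. In the step C2-C5 breaks and C2-N6 forms, and the three reacting atoms make up a ring of three at the transition state. The one group that varies sits directly on C2, the atom that takes part in both of these bonds. In `N#CC(=O)C=O` that group is a formyl group, which places a second carbonyl next to the ketone. In `N#CC(=O)CO` it is a hydroxymethyl group, a saturated carbon carrying a hydroxyl.

From the structures alone, the forecaster pictured a bridged arrangement in which C2 would carry positive, acylium-like character and the cyanide unit the matching negative charge. The forecaster reasoned that a neighbouring carbonyl should disfavour such a charge on C2. It reasoned further that the formyl reactant should hold a delocalization that would be lost in the bridged geometry. The hydroxymethyl group was thought to withdraw only by induction and to offer no conjugation that could be lost. The hydroxyl hydrogen, the forecaster argued, could reach toward the nitrogen as negative charge would build there. The forecaster therefore expected the hydroxymethyl member to have the easier rearrangement, by a moderate margin.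

For the energies, the level is ωB97M-V/def2-TZVP//B3LYP-D3(BJ)/def2-SVP in the gas phase and the energies are given in electronic energy, unless something else is named; a barrier is counted from the minimum at the reactant end of the path. On the direction of the effect, the forecast that the hydroxymethyl member would have the lower barrier holds: the barrier for the formyl member, 42.9 kcal/mol, is higher than that for the hydroxymethyl member, 40.9 kcal/mol. At this level of theory the barrier of the formyl member lies 2.0 kcal/mol above that of the hydroxymethyl member. On the size of the difference, the forecast of 3.0 kcal/mol for the gap by which the hydroxymethyl member would lie below the other came out 1.0 kcal/mol too large, which counts as a hit. As for where the step ends, the calculation gives that the reaction energy between the minima at the two ends of the path at ωB97M-V/def2-TZVP for the hydroxymethyl member, 10.7 kcal/mol, and that for the formyl member, 10.7 kcal/mol, are about the same.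

The transition states can then be set side by side, one bond at a time. The breaking bond comes up at once, with the varied group on C2. At this level of theory C2-C5 at the transition state of the formyl member, 1.82 Å, is shorter than that bond at the transition state of the hydroxymethyl member, 1.90 Å. For the forming bond the calculation gives that C2-N6 at the transition state of the formyl member, 1.80 Å, is shorter than that bond at the transition state of the hydroxymethyl member, 1.90 Å. Distances are one gauge, bond orders another; bond orders are Wiberg bond orders in the IAO basis, at B3LYP-D3(BJ)/def2-SVP. By that gauge the share of its change in bond order that C2-N6 has made at the transition state of the hydroxymethyl member, 32%, is smaller than that at the transition state of the formyl member, 39%. For the breaking bond, this level gives that C2-C5 stands at 56% of its change in bond order at the transition state of the formyl member, and that C2-C5 stands at 61% of its change in bond order at the transition state of the hydroxymethyl member. On position along the path, the calculation finds that the transition state is central in both members.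

Which distances at the transition state come with the lower barrier in this pair?

In this pair the lower barrier in electronic energy above the minimum at the reactant end of the path at ωB97M-V/def2-TZVP//B3LYP-D3(BJ)/def2-SVP in the gas phase goes with the longer C2-C5 distance at the transition state.

In this pair the lower barrier goes with the longer C2-N6 distance at the transition state.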